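`N#CC[C:2]1=[CH:6][CH:7]=[CH:3][C@H:1]1[SiH3:4]`

The question is what replacing the cyanomethyl group on C2 by fluorine does to the shift of a silyl group around the ring. In the cyanomethyl member, `N#CC[C:2]1=[CH:6][CH:7]=[CH:3][C@H:1]1[SiH3:4]`, and the fluoro member, `F[C:2]1=[CH:6][CH:7]=[CH:3][C@H:1]1[SiH3:4]`, the silyl group sits on C1 next to C2, and C2 carries the group that varies. The step, drawn with labels for the cyanomethyl member, is `N#CC[C:2]1=[CH:6][CH:7]=[CH:3][C@H:1]1[SiH3:4]>>N#CC[C@:2]1([SiH3:4])[CH:6]=[CH:7][CH:3]=[CH:1]1`. Si4-C1 breaks and Si4-C2 forms. C1-C3 rises to a double bond, C6-C7 rises to a double bond, C2-C6 drops to a single bond and C7-C3 drops to a single bond. The varied group stands on the atom that receives the silicon.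

The forecaster reasoned that the cyano group would reach C2 only through one saturated carbon. The forecaster expected a barrier close to that of an unsubstituted ring for the cyanomethyl member. The forecaster thought that fluorine would sit better on the saturated carbon of the product than on the diene carbon of the reactant. It reasoned that the transition state would share part of that gain. The forecaster concluded that the fluoro member would have the lower barrier, and it guessed a gap between the two.

What follows is electronic energy at ωB97M-V/def2-TZVP on geometries from B3LYP-D3(BJ)/def2-SVP in the gas phase wherever nothing else is named, with each barrier counted from the reactant at its lowest located minimum. The blind forecast that the fluoro member would have the lower barrier does not hold: the barrier in electronic energy above the reactant at its lowest located minimum at ωB97M-V/def2-TZVP//B3LYP-D3(BJ)/def2-SVP in the gas phase for the fluoro member, 18.2 kcal/mol, is higher than that for the cyanomethyl member, 13.8 kcal/mol. On the size of the gap, the blind forecast of 2.0 kcal/mol for the gap by which the fluoro member would lie below the other, both barriers taken in electronic energy above the reactant at its lowest located minimum at ωB97M-V/def2-TZVP//B3LYP-D3(BJ)/def2-SVP in the gas phase, came out 6.4 kcal/mol too large. Set side by side in the calculation, the barrier in electronic energy above the reactant at its lowest located minimum at ωB97M-V/def2-TZVP//B3LYP-D3(BJ)/def2-SVP in the gas phase of the cyanomethyl member lies 4.4 kcal/mol below that of the fluoro member.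

At the transition state the bond to ask about is Si4-C2, on the atom with the varied group, and then Si4-C1. The bond orders are of Wiberg's kind, in the IAO basis and the charges are IAO charges, at B3LYP-D3(BJ)/def2-SVP. The calculation finds that the two members are about the same in the share of its change in bond order that Si4-C2 has made, the share of its change in bond order that Si4-C1 has made, the charge on Si4 and the charge on C1, all at the transition state. The transition state is central in both members. On C2 itself, the charge on C2 at the transition state of the fluoro member, 0.18 e, is more positive than that at the transition state of the cyanomethyl member, -0.10 e.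

The step ends at `N#CC[C:2]1([SiH3:4])[CH:6]=[CH:7][CH:3]=[CH:1]1` and `F[C:2]1([SiH3:4])[CH:6]=[CH:7][CH:3]=[CH:1]1`, with the silyl group and the varied group both on C2. For these two products, the reaction energy in electronic energy between the separate, relaxed molecules of the two sides at ωB97M-V/def2-TZVP//B3LYP-D3(BJ)/def2-SVP in the gas phase for the fluoro member, 8.4 kcal/mol, is higher than that for the cyanomethyl member, 3.1 kcal/mol. At this level, the guess that fluorine would sit better on the saturated carbon of the product does not hold. Finally, the barrier in electronic energy above the reactant at its lowest located minimum at B3LYP-D3(BJ)/def2-SVP in the gas phase for the cyanomethyl member, 15.4 kcal/mol, is lower than that for the fluoro member, 19.8 kcal/mol.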